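Let us start with what is drawn on the board. The azide `COC[N:8]=[N+:6]=[N-:3]` has a methoxymethyl group on N8, the nitrogen that carries the substituent. N6 is the middle nitrogen with the formal positive charge, and N3 is the unsubstituted terminal nitrogen with the formal negative charge. The partner is the alkene `C/[CH:4]=[CH:5]\CO`. C4 bears a methyl group, C5 bears a hydroxymethyl group, and each of these two carbons keeps one hydrogen. So every group next to a reacting carbon is a saturated carbon group, and the oxygen of the hydroxymethyl group stands one carbon away from C5. On the azide side, the methoxy oxygen likewise stands one carbon away from N8.

The two ends of the azide differ and the two ends of the alkene differ, so there are two ways to join them. Path 1 is `COC[N:8]=[N+:6]=[N-:3].C/[CH:4]=[CH:5]\CO>>COC[N:8]1[N:6]=[N:3][C@@H:5](CO)[C@H:4]1C`. Here N8-C4 forms and N3-C5 forms, which puts the methyl group next to N8 and the hydroxymethyl group next to N3. Path 2 is `COC[N:8]=[N+:6]=[N-:3].C/[CH:4]=[CH:5]\CO>>COC[N:8]1[N:6]=[N:3][C@H:4](C)[C@@H:5]1CO`. Here N8-C5 forms and N3-C4 forms, which puts the hydroxymethyl group next to N8 and the methyl group next to N3. Each product holds a five-membered ring of three nitrogens and two carbons. On both paths C4-C5 drops to a single bond, and so does N8-N6.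

What would one guess from these structures alone? The forecaster reasoned that two saturated carbon groups would give only a weak electronic bias. The forecaster thought that the hydroxymethyl group would act as a mild inductive acceptor and would leave C5 slightly poorer in electrons than C4, a ranking that is probably mistaken, since such a group tends to draw the π electrons toward C5 and leave C4 the poorer carbon. The forecaster mistook N3 for the more nucleophilic end of the azide and N8 for the electrophilic end, when in an azide the substituted nitrogen is the nucleophilic end and the terminal nitrogen the electrophilic one. On the forecaster's premises, the lean should bring N3 to C5 and N8 to C4, which would be path 1. The forecaster reasoned that the methoxymethyl group on N8 would come close to the substituent on the carbon that N8 approached. It argued that a methyl group would be smaller than a hydroxymethyl group and that two oxygen-bearing arms on path 2 would be pushed toward each other. The forecaster expected that path 1 would have the lower barrier.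

The level is ωB97M-V/def2-TZVP//B3LYP-D3(BJ)/def2-SVP in the gas phase, the energies are given in electronic energy and a barrier is counted from the separated molecules, unless something else is named. The blind forecast that path 1 would have the lower barrier does not hold: the barrier in electronic energy above the separated molecules at ωB97M-V/def2-TZVP//B3LYP-D3(BJ)/def2-SVP in the gas phase on path 2, 18.4 kcal/mol, and that on path 1, 17.6 kcal/mol, are about the same.

Now we walk along each path, and we need one word on terms for that: by bond order is meant the Wiberg bond order in the IAO basis, by charge the IAO charge, at B3LYP-D3(BJ)/def2-SVP. Both transition states are rings of five reacting atoms, namely N8, N6, N3 and the two alkene carbons. The transition state is early in both paths. We take the new bonds one path at a time. On path 1, N8-C4 has made 31% of its change in bond order at the transition state of path 1, and N3-C5 has made 36% of its change in bond order. Turning to path 2, N8-C5 has made 33% of its change in bond order at the transition state of path 2, and N3-C4 has made 38% of its change in bond order.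

Next we look at the two alkene carbons in these structures. On path 1 the calculation places -0.08 e on C4 at the transition state of path 1 and -0.16 e on C5. Path 2 has -0.13 e on C4 at the transition state of path 2 and -0.11 e on C5. Over on the azide ends, the two paths are about the same in the charge on N8 and the charge on N3, all at the transition state.

Let us put the two barriers side by side on the board. The barrier in electronic energy above the separated molecules at ωB97M-V/def2-TZVP//B3LYP-D3(BJ)/def2-SVP in the gas phase of path 1 and that of path 2 lie 0.8 kcal/mol apart, which counts as about the same. Path 1 and path 2 lie too close to name a winner.

Now we move on to the two ring products. The reaction energy in electronic energy between the separate, relaxed molecules of the two sides at ωB97M-V/def2-TZVP//B3LYP-D3(BJ)/def2-SVP in the gas phase on path 2, -37.9 kcal/mol, is lower than that on path 1, -36.6 kcal/mol.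

One more pair of barriers belongs on the board, from the method that built the geometries. The barrier in electronic energy above the separated molecules at B3LYP-D3(BJ)/def2-SVP in the gas phase on path 2, 11.8 kcal/mol, and that on path 1, 11.3 kcal/mol, are about the same.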